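`C[C:6]1=[C:1](O)C[N:3](C)[C:4]1=[O:2]`

Question: what does replacing the methyl group on C6 by a hydroxy group do to the barrier of this ring contraction, and what do the two transition states show?

Start from the drawn structures. The methyl member is `C[C:6]1=[C:1](O)C[N:3](C)[C:4]1=[O:2]`, and its reaction reads `C[C:6]1=[C:1](O)C[N:3](C)[C:4]1=[O:2]>>C[C:6](=[C:4]=[O:2])[C:1]1(O)C[N:3]1C`. The hydroxy member is `C[N:3]1C[C:1](O)=[C:6](O)[C:4]1=[O:2]`, giving `C[N:3]1C[C:1]1(O)[C:6](O)=[C:4]=[O:2]`. Each reactant is a five-membered ring. N3 carries a methyl group and is bonded to the carbonyl carbon C4. C1 carries a hydroxy group and is double-bonded to C6. In the step N3-C1 forms and closes a three-membered ring, while N3-C4 breaks. C1-C6 drops to a single bond, and C4-C6 rises to a double bond. The varied group sits on C6, an atom that gains or loses no bond to N3 but is joined to both C1 and C4.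

The forecaster reasoned that the hydroxy group on C6 would matter above all in the reactant. It thought that this group would be conjugated with the carbonyl group at C4 (mistakenly, as the two are only cross-conjugated) and would interact with the neighbouring hydroxy group on C1. Both effects were expected to stabilise the reactant and to be partly given up on the way to the transition state. The forecaster argued that a lone-pair-bearing group should be poorly placed on the terminal carbon of the emerging ketene. The methyl group was expected to support both ends of the path alike. The forecaster therefore expected the methyl member to react over the lower barrier.

For the energies, the level is ωB97M-V/def2-TZVP//B3LYP-D3(BJ)/def2-SVP in the gas phase and the energies are given in electronic energy, unless something else is named; a barrier is counted from the minimum at the reactant end of the path. On the order of the two members: the blind forecast that the methyl member would have the lower barrier holds: the barrier in electronic energy above the minimum at the reactant end of the path at ωB97M-V/def2-TZVP//B3LYP-D3(BJ)/def2-SVP in the gas phase for the hydroxy member, 80.4 kcal/mol, is higher than that for the methyl member, 75.9 kcal/mol. The barrier in electronic energy above the minimum at the reactant end of the path at ωB97M-V/def2-TZVP//B3LYP-D3(BJ)/def2-SVP in the gas phase of the hydroxy member lies 4.5 kcal/mol above that of the methyl member. As to the size of that gap, the blind forecast of 4.0 kcal/mol for the gap by which the methyl member would lie below the other, both barriers taken in electronic energy above the minimum at the reactant end of the path at ωB97M-V/def2-TZVP//B3LYP-D3(BJ)/def2-SVP in the gas phase, came out 0.5 kcal/mol too small, which counts as a hit.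

Now the transition states. The transition state is central in both members. For N3 and its two changing bonds, the two members are about the same in the N3-C1 distance, the N3-C4 distance and the charge on N3, all at the transition state. In the optimised saddle point, N3-C1 at the transition state of the methyl member, 1.75 Å, and N3-C4, 1.74 Å, are about the same.

Next come the two carbons beside C6; charges are IAO charges and bond orders are Wiberg bond orders in the IAO basis, at B3LYP-D3(BJ)/def2-SVP. At the carbon that receives N3, the charge on C1 at the transition state of the methyl member, 0.34 e, is more positive than that at the transition state of the hydroxy member, 0.31 e. At the carbon that N3 leaves, the charge on C4 at the transition state of the methyl member, 0.39 e, is more positive than that at the transition state of the hydroxy member, 0.36 e.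

Where the step ends is the remaining point: the reaction energy in electronic energy between the minima at the two ends of the path at ωB97M-V/def2-TZVP//B3LYP-D3(BJ)/def2-SVP in the gas phase for the hydroxy member, 61.7 kcal/mol, is higher than that for the methyl member, 54.7 kcal/mol.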